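What path does the ring take in the reaction `N#Cc1ccc([C:7]2=[C:5](C(F)(F)F)[CH2:3][O:4][C:9](=O)[CH2:8]2)cc1>>N#Cc1ccc([C:7]([C:5](C(F)(F)F)=[CH2:3])=[CH2:8])cc1.O=[C:9]=[O:4]`, how high is its barrier, and in what sequence do the two breaking bonds go?

The ring carbon C7 bears an aryl ring with a cyano group at its para position. C7 is joined by the ring double bond to C5, which bears the trifluoromethyl group. C3 is a methylene group between C5 and O4. C8 is a methylene group between C7 and the carbonyl carbon C9, and C9 closes the ring through O4. The reactant ring has six members. Beyond the carbonyl oxygen on C9, the only substituents on this ring are the aryl group and the trifluoromethyl group.

Comparing the two sides of the arrow, C8-C9 breaks and C3-O4 breaks. C8-C7 rises to a double bond, C5-C3 rises to a double bond and O4-C9 rises to a double bond, while C7-C5 drops to a single bond. The fragments are the diene `C=C(C(=C)C(F)(F)F)c1ccc(C#N)cc1` and carbon dioxide, `O=C=O`. As drawn, from left to right, this step is a retro-hetero-Diels-Alder loss of carbon dioxide from a 3,6-dihydro-2-pyranone to a diene.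

From the structures one would expect electrons to shift around the ring. The forecaster reasoned that they would move in a single cycle, so a single transition state and no intermediate should appear. The path would then run in one stage.

The forecaster argued that the sigma bonds would have to stretch before the new pi bonds could compensate, so the step should be thermally demanding. It reasoned that the aryl and trifluoromethyl groups would help only modestly through conjugation and polarization. The forecaster concluded that these considerations would fix the height of the barrier.

The forecaster judged C3-O4 to be the more polar and the weaker of the two breaking bonds. It thought the allylic position of that bond would favour cleavage, so C3-O4 should stretch first. It expected C8-C9 next to the carbonyl to lag behind. The forecaster pictured the new pi bonds only partly formed at the saddle point with the departing fragment still bound, and it concluded that the transition state should sit near the middle of the path.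

Now the path itself. Throughout, unless something else is named, an energy here is an electronic energy at B3LYP-D3(BJ)/def2-SVP in the gas phase, and a barrier is counted from the minimum at the reactant end of the path. For the bonds, by bond order is meant the Wiberg bond order in the IAO basis, by charge the IAO charge. The blind forecast that the path would run in one stage holds: the path has a single stage.

The molecule to follow is the reactant ring, and the bonds to watch are C8-C9 and C3-O4. In the calculation, at 1% of the stretch of the path in which the bonds change the electronic energy at B3LYP-D3(BJ)/def2-SVP in the gas phase is 11.1 kcal/mol above the minimum at the reactant end of the path, with C8-C9 at 1.53 Å (bond order 0.93), C3-O4 at 1.58 Å (0.86).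

Where does the transition state lie? The transition state lies at 52% of the stretch of the path in which the bonds change. As to its place on the path, the blind forecast that the transition state would be central holds: judged by how far the bond changes have come, the transition state is central.

What do the two breaking bonds look like at the saddle point? At 52% of the stretch of the path in which the bonds change the electronic energy at B3LYP-D3(BJ)/def2-SVP in the gas phase is 37.8 kcal/mol above the minimum at the reactant end of the path, with C8-C9 at 1.77 Å (bond order 0.61), C3-O4 at 2.18 Å (0.27).

The climb to that saddle point comes to a 37.8 kcal/mol barrier in electronic energy above the minimum at the reactant end of the path at B3LYP-D3(BJ)/def2-SVP in the gas phase, set beside a 43.8 kcal/mol barrier in electronic energy above the minimum at the reactant end of the path at ωB97M-V/def2-TZVP//B3LYP-D3(BJ)/def2-SVP in the gas phase. For the height of the climb, the blind forecast of 37.0 kcal/mol for the barrier in electronic energy above the minimum at the reactant end of the path at B3LYP-D3(BJ)/def2-SVP in the gas phase came out 0.8 kcal/mol too low, which counts as a hit.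

Do the two breaking bonds go together or one after the other? C3-O4 is half changed at 40% of the stretch of the path in which the bonds change, and C8-C9 is half changed at 60% of that stretch. In the matter of sequence, the blind forecast that C3-O4 would change before C8-C9 along the path holds: along the path C8-C9 lags behind C3-O4.

The same two bonds come up once more on the far side of the saddle point. At 99% of the stretch of the path in which the bonds change the electronic energy at B3LYP-D3(BJ)/def2-SVP in the gas phase is 16.7 kcal/mol above the minimum at the reactant end of the path, with C8-C9 at 2.36 Å (bond order 0.08), C3-O4 at 2.48 Å (0.02).

The point at 99% of that stretch is not the path's end: its energy stands 20.1 kcal/mol above the minimum at the product end of the path. The whole step carries a -3.4 kcal/mol reaction energy in electronic energy between the minima at the two ends of the path at B3LYP-D3(BJ)/def2-SVP in the gas phase.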